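In `C1C[C:4](=[O+:9][O-:8])C1.COC(=O)C(C)(C)[SH:2]>>COC(=O)C(C)(C)[S:2][C:4]1([O:9][OH:8])CCC1`, C4-S2 and O8-H2 are the bonds to be made, and S2-H2 is the bond to be broken.

The step drawn here, read from left to right, is an addition of the S-H bond of a single thiol molecule across a carbonyl oxide, computed in the gas phase.

What is the molecule that takes up the thiol? It is the carbonyl oxide `[O-:8][O+:9]=[C:4]1CCC1`, whose carbon C4 is a member of a four-membered carbocycle. As drawn, C4-O9 is a double bond, O9 carries the positive formal charge, and the terminal oxygen O8 carries the negative one.

What does the thiol bring to the reacting atoms? In `COC(=O)C(C)(C)[SH:2]`, the sulfur S2 bears H2 and stands on a carbon that also carries two methyl groups and a methyl ester group. That carbon has no hydrogen of its own.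

Where do the two parts of the thiol end up? They sit at opposite ends of the chain of C4, O9 and O8: S2 is bonded to the carbon C4, and H2 to the terminal oxygen O8. C4-O9 drops to a single bond.

What stands on the product side? There is one neutral molecule, `COC(=O)C(C)(C)[S:2][C:4]1([O:9][OH:8])CCC1`, with no formal charge left on O8 or O9. Its ring carbon C4 now bears both the sulfur S2 and a hydroperoxide group, and S2 is a sulfide sulfur between two carbons.

Both reaction energies are taken between the separate, relaxed molecules of the two sides, the reactant side's energy being taken off the product side's; a single level serves throughout, B3LYP-D3(BJ)/def2-SVP in the gas phase, for geometries and harmonic frequencies too; throughout this class two molecules become one; for the free energies every species is an ideal gas at 1 atm and 298.15 K; the entropy term is minus the temperature times the change of entropy, product side less reactant side, a plus sign for entropy lost.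

In electronic energy the reaction energy is -51.8 kcal/mol, in free energy -32.6 kcal/mol: this step's correction comes to +19.2 kcal/mol.

By itself the entropy term is +15.0 kcal/mol: of two molecules' translation and rotation only one molecule's is left in the product; zero-point energy and thermal enthalpy account for the other +4.2 kcal/mol of the correction.

For the 30,148 computed steps of whatever class in which two molecules become one, the largest with 28 non-hydrogen atoms, the corrections centre on a median of +18.1 kcal/mol, with four in five between +16.0 kcal/mol and +19.8 kcal/mol; so the rule by the count of molecules reads, for a step of no known class: its electronic reaction energy plus 18.1 kcal/mol, with 2.1 kcal/mol as the margin. The margin is too narrow for some kinds of joining, though, whose correction is only about 15 kcal/mol.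

The 92 steps counted for this class have their median correction at +17.8 kcal/mol, and four in five of the corrections lie between +17.0 kcal/mol and +19.1 kcal/mol; this step lies over that range.

To estimate the reaction energy in free energy of a further step of this class, add 17.8 kcal/mol to its electronic reaction energy and allow a margin of 1.3 kcal/mol, that range's farthest reach from its median, which covers at least four in five of the counted steps; what the margin covers is the correction's spread, not the error of a reaction energy.

For this step the count of molecules alone leads to -33.7 kcal/mol, the calculation to -32.6 kcal/mol: a gap of 1.1 kcal/mol, inside the count's margin of 2.1 kcal/mol.

By the class's rule the estimate is -51.8 kcal/mol plus 17.8 kcal/mol, or -34.0 kcal/mol: a gap of 1.4 kcal/mol to the computed -32.6 kcal/mol, outside that rule's margin of 1.3 kcal/mol; the nearer estimate is the one by the count of molecules.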